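The bonds to make and break in `CC(C)O[c:4]1[n:3][n:6][cH:2][n:7][n:5]1.[CH:10]#[CH:8]>>CC(C)O[C@:4]12[N:3]=[N:6][C@H:2]([N:7]=[N:5]1)[CH:8]=[CH:10]2` come down to this: C4-C10 and C2-C8 form, and none breaks. As drawn, from left to right, this step is a Diels-Alder reaction of an azine with an alkyne. The azine `CC(C)O[c:4]1[n:3][n:6][cH:2][n:7][n:5]1` is a six-membered ring of four nitrogens and two carbons, with the nitrogens in two adjacent pairs, N3-N6 and N5-N7. The alkyne `[CH:10]#[CH:8]` is plain acetylene, with one hydrogen on C8 and one on C10. C4 carries an isopropoxy group through its oxygen, and C2 carries a hydrogen. C4 and C2 face each other across the ring, and the two alkyne carbons span that gap. In the product `CC(C)O[C@:4]12[CH:10]=[CH:8][C@H:2]([N:6]=[N:3]1)[N:7]=[N:5]2`, C4 and C2 are the bridgeheads of a bicyclic cage with three two-atom bridges: N3-N6, N5-N7 and C10-C8. C4-N3, C4-N5, N6-C2 and N7-C2 each drop to a single bond. N3-N6 and N5-N7 each rise to a double bond. C10-C8 is a triple bond in the alkyne and a double bond in the product. C4 now holds oxygen, N3, N5 and C10; C2 holds hydrogen, N6, N7 and C8. The zero of every barrier is the separated molecules; the geometries are those optimised in the gas phase, and a solvent model enters by single-point energies on them; one level serves throughout, B3LYP-D3(BJ)/def2-SVP, and the energies are electronic. This step's barrier is 16.5 kcal/mol in a conductor-like polarizable continuum model of acetonitrile and 17.9 kcal/mol in the SMD (solvation model based on density) continuum model of acetonitrile: the change of model shifts the barrier by +1.4 kcal/mol. With 182 steps of this class counted, the shifts centre on a median of +1.8 kcal/mol, with eight of ten inside +1.3 kcal/mol to +2.3 kcal/mol; this step is one of the counted; it lies within that span. For a further step that belongs to this class, the class's rule gives that step's barrier in the SMD model of acetonitrile as the one in the conductor-like model of acetonitrile plus 1.8 kcal/mol, in most cases within 0.5 kcal/mol, the farthest that the span runs from its median; no error of a continuum model is in that margin, only the spread of the shift. This step's barrier by the rule is 16.5 kcal/mol plus 1.8 kcal/mol, which is 18.3 kcal/mol; the barrier computed in the SMD model of acetonitrile is 17.9 kcal/mol; the gap, 0.4 kcal/mol, lies inside the margin; the barrier in the conductor-like model of acetonitrile, left as it is, lies 1.4 kcal/mol from the value computed in the SMD model of acetonitrile.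

How often such an estimate holds was counted on some computed cases of the class; for further cases it may hold less often.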